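`[CH3:8][OH:3].FC(F)C[CH:9]=[O:6]`

The two reacting carbons carry different neighbours. C8 holds the hydroxyl oxygen O3, which bears H3, and it also holds H8. C9 is an aldehyde carbon doubly bonded to O6, and a methylene group links it to the difluoromethyl group. Drawn out, the reaction is `[CH3:8][OH:3].FC(F)C[CH:9]=[O:6]>>[CH2:8]=[O:3].FC(F)C[CH2:9][OH:6]`.

As drawn, from left to right, this step is an uncatalysed transfer of two hydrogens from an alcohol to a carbonyl group.

H8 must leave C8 and form a new bond to C9, while H3 must leave O3 and form a new bond to O6. C8-O3 gains double-bond character and C9-O6 drops to a single bond.

From these structures one would expect both hydrogens to travel at once. The forecaster reasoned that a step with no catalyst must pay for stretching H8-C8 and O3-H3 in one transition state. The forecaster judged the electronic reorganization to be large. It concluded that this reorganization would fix the height of the barrier. The forecaster argued that the difluoromethyl group would make C9 more willing to accept H8. That effect should lower the barrier a little. For the overall balance, the forecaster reasoned that oxidizing the alcohol would cost more than reducing the larger aldehyde returns. It thought that the difluoromethyl group would narrow that gap and leave the step uphill.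

The height of the saddle point is the first question. Energies are given in electronic energy at ωB97M-V/def2-TZVP//B3LYP-D3(BJ)/def2-SVP in the gas phase, unless something else is named, and a barrier is counted from the separated molecules. The calculation finds a barrier in electronic energy above the separated molecules at ωB97M-V/def2-TZVP//B3LYP-D3(BJ)/def2-SVP in the gas phase that comes to 30.0 kcal/mol. The blind forecast of 47.0 kcal/mol for the barrier in electronic energy above the separated molecules at ωB97M-V/def2-TZVP//B3LYP-D3(BJ)/def2-SVP in the gas phase was 17.0 kcal/mol too high.

The same saddle point carries a different number in each kind of energy. Next comes a barrier in electronic energy with zero-point energy above the separated molecules at ωB97M-V/def2-TZVP//B3LYP-D3(BJ)/def2-SVP in the gas phase that comes to 28.0 kcal/mol. The enthalpy of activation is the heat content of the saddle point less that of its starting point, with zero-point and thermal vibrational energy included. For this quantity the step has a barrier in enthalpy above the separated molecules at ωB97M-V/def2-TZVP//B3LYP-D3(BJ)/def2-SVP in the gas phase that comes to 26.8 kcal/mol. The free energy then enters with a barrier in free energy (harmonic, 1 atm) above the separated molecules at ωB97M-V/def2-TZVP//B3LYP-D3(BJ)/def2-SVP in the gas phase that comes to 39.7 kcal/mol. The treatment of the low modes appears in a barrier in free energy (low modes after Grimme, 1 atm) above the separated molecules at ωB97M-V/def2-TZVP//B3LYP-D3(BJ)/def2-SVP in the gas phase that comes to 40.1 kcal/mol. The standard state appears in a barrier in free energy (harmonic, 1 M) above the separated molecules at ωB97M-V/def2-TZVP//B3LYP-D3(BJ)/def2-SVP in the gas phase that comes to 37.8 kcal/mol. With both choices made, the step has a barrier in free energy (low modes after Grimme, 1 M) above the separated molecules at ωB97M-V/def2-TZVP//B3LYP-D3(BJ)/def2-SVP in the gas phase that comes to 38.2 kcal/mol.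

The starting point of the count is a separate choice. A second count gives the step a barrier in electronic energy above the complex of the two partners at ωB97M-V/def2-TZVP//B3LYP-D3(BJ)/def2-SVP in the gas phase that comes to 36.6 kcal/mol. The same zero carries a barrier in free energy (low modes after Grimme, 1 atm) above the complex of the two partners at ωB97M-V/def2-TZVP//B3LYP-D3(BJ)/def2-SVP in the gas phase that comes to 33.9 kcal/mol. Counted from the complex of the two partners the barrier in electronic energy at B3LYP-D3(BJ)/def2-SVP in the gas phase is 11.7 kcal/mol higher than counted from the separated molecules. Keep basis-set superposition in mind: with a double-zeta basis, partners that sit close use each other's basis functions, so the complex and the saddle point both come out a few kcal/mol too low relative to the separated molecules.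

What remains is where the step leads. The step has a reaction energy in electronic energy between the minima at the two ends of the path at ωB97M-V/def2-TZVP//B3LYP-D3(BJ)/def2-SVP in the gas phase that comes to 4.4 kcal/mol. It also has a reaction energy in electronic energy between the minima at the two ends of the path at B3LYP-D3(BJ)/def2-SVP in the gas phase that comes to 5.8 kcal/mol. The two sides show a reaction energy in electronic energy between the separate, relaxed molecules of the two sides at ωB97M-V/def2-TZVP//B3LYP-D3(BJ)/def2-SVP in the gas phase that comes to 2.8 kcal/mol. The blind forecast of 4.0 kcal/mol for the reaction energy in electronic energy between the separate, relaxed molecules of the two sides at ωB97M-V/def2-TZVP//B3LYP-D3(BJ)/def2-SVP in the gas phase was 1.2 kcal/mol too high, which counts as a hit.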